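`[CH3:6][OH:4].FC(F)(F)[C:5](C1OCCO1)=[O:8]>>[CH2:6]=[O:4].FC(F)(F)[C@H:5](C1OCCO1)[OH:8]`

`[CH3:6][OH:4].N#Cc1cccc([C:5](C(F)(F)F)=[O:8])c1>>[CH2:6]=[O:4].N#Cc1cccc([C@@H:5](C(F)(F)F)[OH:8])c1`

The two reactions shown share their class: either one, taken from left to right as drawn, is an uncatalysed transfer of two hydrogens from an alcohol to a carbonyl group.

In the 1,3-dioxolan-2-yl member and the 3-cyanophenyl member alike, methanol stands on the left-hand side and formaldehyde on the right-hand side. In methanol, carbon C6 bears H6 and oxygen O4 bears H4. The second molecule on the left-hand side is a ketone, with carbonyl carbon C5 double-bonded to O8 and bearing a trifluoromethyl group. The second molecule on the right-hand side is a secondary alcohol, in which C5 bears the former H6 and O8 bears the former H4. C5 there carries four different groups and is drawn as one stereoisomer. The right-hand side has the new bonds H6-C5 and H4-O8, while H6-C6 and O4-H4 are gone. C5-O8 is double on the left-hand side and single on the right-hand side; C6-O4 is single on the left-hand side and double on the right-hand side. The one changed group is the remaining substituent on C5, an atom whose bonds change, and it stands there on each side. The 1,3-dioxolan-2-yl group is a five-membered ring of three carbons and two oxygens. In the 1,3-dioxolan-2-yl member, the ring carbon between the two oxygens is bonded to C5, which places each ring oxygen two bonds from C5. In the 3-cyanophenyl member, a benzene ring carbon is bonded to C5. The cyano group stands meta to that ring carbon, so the cyano carbon lies four bonds from C5.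

Two reaction energies within 1.0 kcal/mol of each other are too close to call; otherwise the more negative one is named as the lower; one definition serves both members: right-hand side less left-hand side, taken between the separate, relaxed molecules of the two sides; neither kind of energy has structures of its own: structures and harmonic frequencies are those of B3LYP-D3(BJ)/def2-SVP; only the kind of energy changes; level and medium stay B3LYP-D3(BJ)/def2-SVP and the gas phase; in the zero-point-corrected energy each molecule's electronic energy is raised by the zero-point energy of its harmonic vibrations. In electronic energy, -7.0 kcal/mol is computed as the reaction energy of the 1,3-dioxolan-2-yl member, 1.3 kcal/mol as that of the 3-cyanophenyl member; the 1,3-dioxolan-2-yl member's reaction energy is the lower of the two, by 8.3 kcal/mol. Taken in the zero-point-corrected energy, the reaction energy is -7.2 kcal/mol in the 1,3-dioxolan-2-yl member's case and 0.6 kcal/mol in the 3-cyanophenyl member's; the two differ by 7.8 kcal/mol, with the 1,3-dioxolan-2-yl member the lower. On paper, the 3-cyanophenyl member's reaction forwards and the 1,3-dioxolan-2-yl member's backwards add up to an exchange, whose energy is the 3-cyanophenyl member's reaction energy less the 1,3-dioxolan-2-yl member's. From electronic energy to the zero-point-corrected energy, -0.2 kcal/mol is the shift of the 1,3-dioxolan-2-yl member's reaction energy and -0.7 kcal/mol that of the 3-cyanophenyl member's; that takes the difference from +8.3 kcal/mol to +7.8 kcal/mol: a change of 0.5 kcal/mol. Within the class (242 counted pairs from 215 reactions), 0.2 kcal/mol is the median size of a difference's change, 0.3 kcal/mol that of a reaction energy's shift; in eight pairs out of ten the change is 0.4 kcal/mol or less; ranking is possible in electronic energy for 153 pairs: in the zero-point-corrected energy the ranking comes out the same in 145, opposite in none, too close to call in 8; this pair is part of that count. For one more pair from the class, take the difference as it stands in electronic energy and use that value in the zero-point-corrected energy: eight pairs out of ten stay within 0.4 kcal/mol; the ranking is kept in 145 of 153 ranked pairs; the 0.2 kcal/mol of a difference compares with 0.3 kcal/mol for a reaction energy on its own: larger, though not double; the accuracy of the harmonic treatment is not what these counts test. Carried over unchanged, this pair's difference would be off by 0.5 kcal/mol, outside the 0.4 kcal/mol allowed; in electronic energy as in the zero-point-corrected energy, the lower reaction energy belongs to the 1,3-dioxolan-2-yl member.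

How often such an estimate holds was counted on some computed cases of the class; for further cases it may hold less often.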